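Question: for the rearrangement `N1[C@@H:1]([C:7]#[CH:9])[C@H:5]1[CH3:8]>>N([CH:1]=[C:7]=[CH2:9])[CH:5]=[CH2:8]`, what would one forecast from the structures alone for the barrier, for the two bonds to the migrating hydrogen and for the position of the transition state, and what does the calculation give?

On seeing the structures, the forecaster thought of a hydrogen shift around a closed loop that opens the three-membered ring. The reactant `[CH:9]#[C:7][C@@H:1]1N[C@@H:5]1[CH3:8]` is a ring made of the nitrogen, C1 and C5. C1 carries the ethynyl group, made up of C7 and the terminal carbon C9. C5 carries the methyl carbon C8, and H8 is one of the hydrogens on C8. In the product `[CH2:9]=[C:7]=[CH:1]N[CH:5]=[CH2:8]` the nitrogen joins two open fragments. To get there, C8-H8 breaks, C5-C1 breaks and C9-H8 forms. The six atoms H8, C8, C5, C1, C7 and C9 make up the ring of the transition state.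

On the barrier, the forecaster reasoned that cleaving a strong bond between two carbons would be costly, and that a methyl hydrogen would be reluctant to leave. It reasoned that opening the small ring should give energy back while the transition state develops, and that the nitrogen lone pair should help the fragment growing at C5. The forecaster judged the terminal alkyne carbon to be an adequate place for the hydrogen to land. From these points it expected a barrier below that of the same shift in an open chain.

On the geometry, the forecaster expected the hydrogen transfer to be fairly even. It guessed that H8 would stand somewhat closer to C8 than to C9 at the transition state. It expected the ring bond to be further gone than the hydrogen transfer, and it concluded that the transition state should be central.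

Now the calculation, geometry before energy. At the start, the calculation gives a C8-H8 distance of 1.10 Å at the reactant end of the path and a C5-C1 distance of 1.50 Å. The saddle point that it finds shows C9-H8 at 1.38 Å and C8-H8 at 1.42 Å and C5-C1 at 1.86 Å at the transition state. For the two bonds to the hydrogen, the calculation finds that C9-H8 at the transition state, 1.38 Å, is shorter than C8-H8, 1.42 Å. At the far end the former H8 is bound to C9, with a C9-H8 distance of 1.10 Å at the product end of the path.

How far has each bond gone at the saddle point? For what follows, bond orders are Wiberg bond orders in the IAO basis and charges are IAO charges, at B3LYP-D3(BJ)/def2-SVP. The calculation gives a C9-H8 bond order of 0.45 at the transition state and a C8-H8 bond order of 0.46, and the ring bond shows a C5-C1 bond order of 0.46. By this count at the transition state, C9-H8, C8-H8 and C5-C1 are about equally far along. Over the three, on average the three forming and breaking bonds stand at 50% of their change in bond order at the transition state. The bonds that are only reordered show a C8-C5 bond order of 1.36, a C1-C7 bond order of 1.47 and a C7-C9 bond order of 2.28. The hydrogen itself carries a charge of 0.14 e on H8 at the reactant end of the path and a charge of 0.15 e on H8 at the transition state. As for the course of the reaction, the path runs in one stage.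

How high is the climb? For the energies, the level is ωB97M-V/def2-TZVP//B3LYP-D3(BJ)/def2-SVP in the gas phase and the energies are given in electronic energy, unless something else is named; a barrier is counted from the minimum at the reactant end of the path. The calculation gives a 46.7 kcal/mol barrier in electronic energy above the minimum at the reactant end of the path at ωB97M-V/def2-TZVP//B3LYP-D3(BJ)/def2-SVP in the gas phase. Across the whole step it gives a reaction energy of -8.6 kcal/mol in electronic energy between the minima at the two ends of the path at ωB97M-V/def2-TZVP//B3LYP-D3(BJ)/def2-SVP in the gas phase.

The verdicts follow, guess by guess. On the height of the climb, the blind forecast of 33.0 kcal/mol for the barrier in electronic energy above the minimum at the reactant end of the path at ωB97M-V/def2-TZVP//B3LYP-D3(BJ)/def2-SVP in the gas phase came out 13.7 kcal/mol too low. On the forming bond to hydrogen, the blind forecast of 1.48 Å for C9-H8 at the transition state came out 0.10 Å too long, which counts as a hit. On the breaking bond to hydrogen, the forecast of 1.33 Å for C8-H8 came out 0.09 Å too short, which counts as a hit. On where the saddle point lies along the path, the blind forecast that the transition state would be central holds: this is a central transition state.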